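Look at the groups around the reacting atoms in `COC(=O)C[C:2]#[N+:4][S-:7].c1coc([CH:8]=[CH2:1])n1>>COC(=O)C[C:2]1=[N:4][S:7][C@H:8](c2ncco2)[CH2:1]1`. C2 carries a methylene group, and that methylene bears the ester group. N4 stands between C2 and S7, with a formal positive charge on N4 and a formal negative charge on S7. On the vinyl partner, C1 is a bare methylene end and C8 bears the oxazole ring.

Which bonds change? C2-C1 and S7-C8 are the new bonds. C1-C8 drops to a single bond, and C2-N4 is drawn as a double bond on the right. The product `COC(=O)CC1=NS[C@H](c2ncco2)C1` has a five-membered ring. The step drawn here, read from left to right, is a 1,3-dipolar cycloaddition of a nitrile sulfide to an alkene.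

What might one guess from the structures alone? The forecaster reasoned that the dipole was high in energy and weakly bound, so that its reaction should be fast and strongly downhill. The forecaster argued that two pi bonds were traded for two sigma bonds and that a heterocycle with a carbon-nitrogen double bond was gained. The forecaster expected a barrier typical of reactive dipoles with a monosubstituted alkene, and it expected a strongly exothermic reaction.

How high is the barrier? Energies are given in electronic energy at ωB97M-V/def2-TZVP//B3LYP-D3(BJ)/def2-SVP in the gas phase, unless something else is named, and a barrier is counted from the separated molecules. The calculation places the saddle point at a 5.4 kcal/mol barrier in electronic energy above the separated molecules at ωB97M-V/def2-TZVP//B3LYP-D3(BJ)/def2-SVP in the gas phase. The blind forecast of 11.0 kcal/mol for the barrier in electronic energy above the separated molecules at ωB97M-V/def2-TZVP//B3LYP-D3(BJ)/def2-SVP in the gas phase was 5.6 kcal/mol too high.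

What does the same saddle point cost in other kinds of energy? Zero-point energy enters next, giving a 6.7 kcal/mol barrier in electronic energy with zero-point energy above the separated molecules at ωB97M-V/def2-TZVP//B3LYP-D3(BJ)/def2-SVP in the gas phase. Enthalpy comes out as a 6.1 kcal/mol barrier in enthalpy above the separated molecules at ωB97M-V/def2-TZVP//B3LYP-D3(BJ)/def2-SVP in the gas phase. The free-energy count brings a 20.4 kcal/mol barrier in free energy (harmonic, 1 atm) above the separated molecules at ωB97M-V/def2-TZVP//B3LYP-D3(BJ)/def2-SVP in the gas phase.

The treatment of low modes after Grimme gives each vibration an entropy between that of a harmonic oscillator and that of a free rotor, closer to the rotor the softer the vibration, while zero-point energy and enthalpy stay harmonic. That treatment yields a 21.0 kcal/mol barrier in free energy (low modes after Grimme, 1 atm) above the separated molecules at ωB97M-V/def2-TZVP//B3LYP-D3(BJ)/def2-SVP in the gas phase. A change of standard state gives an 18.5 kcal/mol barrier in free energy (harmonic, 1 M) above the separated molecules at ωB97M-V/def2-TZVP//B3LYP-D3(BJ)/def2-SVP in the gas phase and a 19.1 kcal/mol barrier in free energy (low modes after Grimme, 1 M) above the separated molecules at ωB97M-V/def2-TZVP//B3LYP-D3(BJ)/def2-SVP in the gas phase.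

From where is the climb counted? The second starting point is the complex that the two partners form. From there the calculation has a 14.5 kcal/mol barrier in electronic energy above the complex of the two partners at ωB97M-V/def2-TZVP//B3LYP-D3(BJ)/def2-SVP in the gas phase. Beside it stands a 16.1 kcal/mol barrier in free energy (harmonic, 1 M) above the complex of the two partners at ωB97M-V/def2-TZVP//B3LYP-D3(BJ)/def2-SVP in the gas phase.

Where does the step lead? The blind forecast of -46.0 kcal/mol for the reaction energy in electronic energy between the separate, relaxed molecules of the two sides at ωB97M-V/def2-TZVP//B3LYP-D3(BJ)/def2-SVP in the gas phase was 7.6 kcal/mol too high. The step has a -53.6 kcal/mol reaction energy in electronic energy between the separate, relaxed molecules of the two sides at ωB97M-V/def2-TZVP//B3LYP-D3(BJ)/def2-SVP in the gas phase. The calculation finds a -43.9 kcal/mol reaction energy in electronic energy between the minima at the two ends of the path at ωB97M-V/def2-TZVP//B3LYP-D3(BJ)/def2-SVP in the gas phase. It also gives a -33.3 kcal/mol reaction energy in electronic energy between the minima at the two ends of the path at B3LYP-D3(BJ)/def2-SVP in the gas phase.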